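Start with what the drawing of the reactant shows: `N/[CH:8]=[CH:6]\[CH2:2][C:3](=[O:1])[C:7](=O)O`. An amino group sits on C8, which is doubly bonded to C6. C6 is joined through the methylene carbon C2 to the ketone carbon C3, and C3 carries the carboxyl carbon C7. The ketone and the acid group are therefore direct neighbours, and the alkene with its amino group hangs one methylene away.

Two channels leave this molecule, and they share one event: C7-C3 breaks and C7-C8 forms, which puts the carboxyl group on the carbon that bears the amino group. The fork lies in what becomes of C3. In channel 2, drawn as `N/[CH:8]=[CH:6]\[CH2:2][C:3](=[O:1])[C:7](=O)O>>[O+:1]#[C-:3].N[CH:8]([C:7](=O)O)[CH:6]=[CH2:2]`, C2-C3 breaks too, C3 departs with O1 as carbon monoxide, C3-O1 rises to a triple bond, and C2-C6 rises to a double bond while C8-C6 drops to a single bond. The reacting atoms make a ring of five at the saddle point. In channel 1, drawn as `N/[CH:8]=[CH:6]\C[C:3](=O)[C:7](=O)O>>N[CH:8]([C:7](=O)O)[CH:6]1C[C:3]1=O`, C3 keeps its oxygen and its methylene, C3-C6 forms, and a three-membered ring with a ketone in it results. There the reacting atoms make a ring of four.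

From the structures alone, the forecaster reasoned that channel 1 would have to pay for its small ring with a carbonyl inside. It thought that a tight four-centre arrangement should add to that cost. For channel 2 the forecaster argued that expelling a small stable molecule and making an open alkene would relieve the molecule. The forecaster expected that the carbon monoxide channel would have the lower barrier, by a clear but moderate margin.

Now the geometries. The calculation gives for the loss of carbon monoxide C7-C8 at 1.94 Å and C7-C3 at 1.93 Å and C2-C3 at 2.04 Å at the transition state of channel 2. For the ring closure it gives C7-C8 at 2.23 Å and C3-C6 at 1.54 Å and C7-C3 at 2.02 Å at the transition state of channel 1. A word on definitions: bond orders are Wiberg bond orders in the IAO basis and charges are IAO charges, at B3LYP-D3(BJ)/def2-SVP on the data set's geometries. On the bonds of the ring closure: at the transition state of channel 1, C7-C8 is less advanced than C3-C6, and at the transition state of channel 1, C7-C3 is less advanced than C3-C6. On position, the calculation finds that the transition state is central in both channels.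

For the energies, barriers are counted from the reactant as the data set optimised it on its own; unless something else is named they are given in electronic energy, in the gas phase, at B3LYP-D3/TZVP. The energies are the RGD1 data set's own, at B3LYP-D3/TZVP; the set assigned each saddle point to its reaction with a trained classifier and reports no path followed from any of them at a DFT level; bond orders and charges are ours, at B3LYP-D3(BJ)/def2-SVP on the data set's geometries. On which barrier comes out below the other: the blind forecast that channel 2 would have the lower barrier holds: the barrier in electronic energy at B3LYP-D3/TZVP in the gas phase (above the reactant as the data set optimised it on its own) on channel 2, 57.2 kcal/mol, is lower than that on channel 1, 79.7 kcal/mol. The calculation finds that the barrier in electronic energy at B3LYP-D3/TZVP in the gas phase (above the reactant as the data set optimised it on its own) of channel 2 lies 22.5 kcal/mol below that of channel 1. On the size of that gap: the blind forecast of 7.0 kcal/mol for the gap by which channel 2 would lie below the other, both barriers taken in electronic energy at B3LYP-D3/TZVP in the gas phase (above the reactant as the data set optimised it on its own), came out 15.5 kcal/mol too small. By these numbers channel 2 is favoured over channel 1, of the channels that the data set holds from this reactant. The products tell their own part, as the calculation gives it: the reaction energy in electronic energy at B3LYP-D3/TZVP in the gas phase (between the molecules of the two sides, each as the data set optimised it on its own) on channel 2, 11.5 kcal/mol, is lower than that on channel 1, 26.5 kcal/mol.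

What sets the two saddle points apart at the carbon that receives the carboxyl group? The calculation finds that the charge on C8 at the transition state of channel 2, -0.02 e, is more negative than that at the transition state of channel 1, 0.07 e. At the ketone carbon, the charge on C3 at the transition state of channel 2, 0.25 e, is more negative than that at the transition state of channel 1, 0.33 e. And the length of the shared new bond at the transition state?

In this pair the lower barrier in electronic energy at B3LYP-D3/TZVP in the gas phase goes with the shorter C7-C8 distance at the transition state.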